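A: Here is the step as drawn: `[N:8]1(CCC[CH2:9][Br:5])[C@H](C(=O)N(CCC[C@H](C)Nc2cc(cc3c2nccc3)OC)C1(C)C)C(C)C>>CC(C)[C@H]1C(N(CCC[C@H](C)Nc2c3ncccc3cc(OC)c2)C(C)([N+:8]21CCC[CH2:9]2)C)=O.[Br-:5]`. On first sight, N8 would attack C9 of its own four-carbon chain, and bromide would leave from the back side.

B: Name it plainly before we go on.

A: The drawing shows a ring closure in which an amine displaces bromide from its own chain.

B: What would that mean for the charges in the gas phase?

A: The forecaster reasoned that a neutral molecule would develop into a separating cation and anion. It expected considerable ionic character at the saddle point.

B: What should help the closure?

A: The bromide should be a good leaving group, and the primary carbon C9 should be easy to reach.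

B: And what should stand against it?

A: N8 was expected to be a poor nucleophile for its class. The forecaster reasoned that the carbon with two methyl groups and the ring carbon with the isopropyl group would shield it. Its electron density should also be somewhat reduced by the neighbouring carbons. Forming a quaternary centre in this ring should raise the barrier above that of a simple bromoalkylamine.

B: And the two changing bonds?

A: The forecaster argued that charge separation in the gas phase would demand substantial departure of bromide. It expected C9-Br5 to be stretched well beyond its normal length. The forming N8-C9 bond should be fairly advanced. The forecaster concluded with one figure for the barrier and one length for each of these bonds.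

B: Then on to the calculation. What stands behind its numbers?

A: The coordinates and energies are those of OrbMol v2, which is a neural network potential. For what comes next, the scale is gas-phase electronic energy, from the minimum on the reactant side.

B: How high is the climb?

A: The reactant faces a barrier of 26.9 kcal/mol. The blind forecast of 26.0 kcal/mol for the barrier lies 0.9 kcal/mol under the calculated value. A single starting conformer underlies the barrier.

B: And the products?

A: The step carries a 1.1 kcal/mol reaction energy between the minima at either end, the products lying together as an ion pair.

B: What do the two bonds look like at the saddle point?

A: Bond orders are of Wiberg's kind, by GFN2-xTB. The computation finds N8-C9 with a bond order of 0.35 at the saddle and C9-Br5 with a bond order of 0.53.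

B: Give me the lengths, beginning with the carbon-bromine bond.

A: The optimised structures have C9-Br5 of length 1.95 Å at the start of the path and C9-Br5 measuring 2.53 Å at the transition state. The forecast of 2.58 Å for C9-Br5 is 0.05 Å longer than the calculated value.

B: And the new carbon-nitrogen bond?

A: Here the computed structures show an N8-C9 length of 2.01 Å at the transition state and N8-C9 measuring 1.53 Å at the product end. The blind forecast of 2.05 Å for N8-C9 at the saddle is 0.04 Å longer than the calculated value. The potential imitates ωB97M-V with def2-TZVPD. The uphill reaction energy belongs to the gas phase. A polar solvent stabilises the ammonium and bromide ions, and there such a ring closure runs downhill.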